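`C/[N:2]=[C:9](\c1ccncc1)[O:1][c:3]1ccccc1`

Two bonds concern you in this step, N2-C3 and C3-O1: which of them has to be made, and which has to be broken? Read the drawing and see: `C/[N:2]=[C:9](\c1ccncc1)[O:1][c:3]1ccccc1>>C[N:2]([C:9](c1ccncc1)=[O:1])[c:3]1ccccc1`.

The step drawn here, read from left to right, is a Chapman rearrangement.

Start on the left. What is this molecule? It is an aryl imidate, built around C9, which has a double bond to N2 and a single bond to O1. What does O1 carry? A phenyl ring, attached through its ring carbon C3, and this C3-O1 bond is the one that breaks. On this side N2 carries a methyl group and has no bond to C3. C9 carries a pyridine ring, joined at the ring position opposite the ring nitrogen.

Now look to the right. What do you find there? A tertiary amide. Its new bond is N2-C3, and it forms at the same ring carbon that held O1 on the left. The phenyl ring has no substituent of its own, and C3 is its one point of attachment. Next, take the bonds at C9. C9-N2 drops to a single bond, and O1-C9 rises to a double bond, the carbonyl group of the amide. Count the atoms on both sides and you find the same set: the two molecules are isomers.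

Both reaction energies are differences between the reactant and the product, each at its lowest located minimum, product side less reactant side; the class is one in which one molecule becomes another; the geometries, the harmonic frequencies and the energies all come from one level, B3LYP-D3(BJ)/def2-SVP in the gas phase; each species counts as an ideal gas at 1 atm, 298.15 K.

The electronic reaction energy of this step, -22.3 kcal/mol, becomes -21.0 kcal/mol in free energy: the correction amounts to +1.3 kcal/mol.

+0.7 kcal/mol is the entropy term by itself: with the count of molecules unchanged, translation carries over and rotation nearly so; zero-point energy and thermal enthalpy make up the other +0.6 kcal/mol of the correction.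

Taking every class together, over 14,077 computed steps in which one molecule becomes another, none larger than 26 non-hydrogen atoms, the correction has a median of 0.0 kcal/mol, and four in five lie between -1.7 kcal/mol and +2.8 kcal/mol; for any such step of a class not counted here the electronic reaction energy stands as the estimate; margin 2.8 kcal/mol.

+1.0 kcal/mol is the median correction of 151 counted steps of this one class; four in five of them lie from +0.4 kcal/mol to +1.9 kcal/mol; the step told here stands inside that range.

Knowing the class sharpens the estimate: add 1.0 kcal/mol to the electronic reaction energy of a further step to reach the one in free energy, margin 0.9 kcal/mol, as far as that range reaches from the median; both margins are on the correction between the two kinds of energy, neither on the level's own error.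

Here the rule by the count of molecules leaves -22.3 kcal/mol as it stands, and the calculation gives -21.0 kcal/mol: a gap of 1.3 kcal/mol, inside that rule's margin of 2.8 kcal/mol.

The class's rule, worked likewise: -22.3 kcal/mol plus 1.0 kcal/mol gives -21.3 kcal/mol, 0.3 kcal/mol from the computed -21.0 kcal/mol, inside the class's margin of 0.9 kcal/mol; on this step the class's rule is the closer of the two.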